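`N#C[C@@:5]12[CH:8]=[CH:3][C@@H:11]([CH2:2][CH2:6]1)[C:10](C#N)=[C:1]2C#N>>N#C[c:5]1[cH:8][cH:3][cH:11][c:10](C#N)[c:1]1C#N.[CH2:2]=[CH2:6]`

`N#C[C:1]1=[C:10](C#N)[C@@H:11]2[CH:3]=[CH:8][C@@:5]1(Cl)[CH2:6][CH2:2]2>>N#C[c:1]1[c:5](Cl)[cH:8][cH:3][cH:11][c:10]1C#N.[CH2:2]=[CH2:6]`

Each of the two reactions drawn here, read from left to right, is a retro-Diels-Alder loss of an alkene from a bicyclooctadiene to an arene.

What stays the same in the cyano member and the chloro member is the carbon cage and the way it comes apart. Each starting molecule has two bridgehead carbons, C5 and C11, joined by three two-carbon bridges. One bridge is C8 and C3, a carbon-carbon double bond with a hydrogen on each end. Another is C1 and C10, also a double bond, with a cyano group on each carbon. The third is a pair of methylene groups, C6 on C5 and C2 on C11. C11 carries a hydrogen. Two bonds break and none forms: C5-C6 breaks, and C11-C2 breaks. C2-C6 rises to a double bond, and those two carbons come off as ethene in both reactions. The six atoms that remain, C5, C8, C3, C11, C10 and C1, make up a benzene ring. The one group that is changed sits directly on C5, an atom with a bond that breaks: a cyano group in the cyano member, a chlorine atom in the chloro member. That group stays on C5 in the arene. The cyano member gives a benzene with cyano groups on three neighbouring carbons, C5, C1 and C10. The chloro member gives a benzene with chlorine on C5 and cyano groups on C1 and C10.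

At 1.0 kcal/mol or less a gap counts as too close to call; both levels use one set of geometries, optimised at B3LYP-D3(BJ)/def2-SVP; the numbers compared are electronic energies in the gas phase; either member's barrier starts from the reactant at its lowest located minimum. The cyano member comes to a barrier of 27.6 kcal/mol at B3LYP-D3(BJ)/def2-SVP, the chloro member to one of 29.9 kcal/mol, a gap of 2.3 kcal/mol with the cyano member as the lower. At ωB97M-V/def2-TZVP the barrier is 34.9 kcal/mol for the cyano member and 36.5 kcal/mol for the chloro member, a gap of 1.6 kcal/mol with the cyano member as the lower. Between B3LYP-D3(BJ)/def2-SVP and ωB97M-V/def2-TZVP the two barriers move by +7.3 kcal/mol (the cyano member) and +6.6 kcal/mol (the chloro member); the chloro member's barrier less the cyano member's makes a gap of +2.3 kcal/mol before the change and of +1.6 kcal/mol after, a move of 0.7 kcal/mol. With 101 pairs of 106 reactions of this class counted, the median size of a barrier's move is 6.7 kcal/mol, that of a gap's move 0.3 kcal/mol; 0.8 kcal/mol or less is the move of eight gaps in ten; among the 43 pairs with a called gap at B3LYP-D3(BJ)/def2-SVP the order is the same at ωB97M-V/def2-TZVP for 39, the other way round for none and too close to call for 4; this pair is among those counted. When a further pair of the class is taken up, the gap at ωB97M-V/def2-TZVP is usually found within 0.8 kcal/mol of the gap at B3LYP-D3(BJ)/def2-SVP; against a gap's 0.3 kcal/mol, a barrier's own median move is 6.7 kcal/mol: twice as much or more; the 0.8 kcal/mol comes from the spread of the gaps' moves and says nothing of the error of either level. This pair's gap moves by 0.7 kcal/mol, within the allowance of 0.8 kcal/mol; the pair's order holds: the cyano member has the lower barrier at B3LYP-D3(BJ)/def2-SVP and at ωB97M-V/def2-TZVP.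

How often such an estimate holds was counted on some computed cases of the class; for further cases it may hold less often.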